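Take the ring in which the bonds change in `CC(C)/[CH:4]=[S+:8]/[O-:5].COC(=O)CC[C:1]#[CH:6]>>COC(=O)CC[C:1]1=[CH:6][O:5][S:8][C@@H:4]1C(C)C`: at the transition state it has five atoms, C4, S8, O5, C6 and C1. On the left of the arrow stand two partners. One is a three-atom unit: C4 carries an isopropyl group and a hydrogen and is double-bonded to S8, and S8 carries O5. As drawn, S8 bears a formal plus charge and O5 a formal minus charge. The other partner is a terminal alkyne: C6 carries the hydrogen, and C1 carries two methylene groups leading to a methyl ester. The two ends of the three-atom unit are C4 and O5, and the alkyne also offers two ends, so there are two ways to join them. Which end goes where? The drawn product answers that: C4 is bonded to C1, the alkyne carbon with the chain, and O5 is bonded to C6, the alkyne carbon with the hydrogen. The isopropyl group and the ester chain therefore stand on neighbouring carbons. The product is a five-membered ring of one sulfur, one oxygen and three carbons, with a carbon-carbon double bond between C1 and C6. The formal charges on S8 and O5 are gone from the drawing. C4 is now a stereocentre, with a hydrogen, the isopropyl group, S8 and C1 on it, and it is drawn as a single configuration. The ester plays no part as drawn: none of its bonds is among those that change. For someone planning a synthesis, this step builds a ring from two open-chain pieces. How high is its barrier?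

No structure was relaxed in a solvent: each number there rests on single points at the gas-phase geometries and is set against the gas phase; energies are electronic, at B3LYP-D3(BJ)/def2-SVP, the barrier counted from the complex of the two partners; 0.5 kcal/mol or less counts as about the same. The calculation gives this step a barrier of 22.9 kcal/mol in the gas phase. For acetonitrile, the conductor-like model lowers the barrier by 0.6 kcal/mol; SMD lowers it by 1.0 kcal/mol. For toluene, the conductor-like model lowers the barrier by 0.4 kcal/mol; SMD lowers it by 0.8 kcal/mol: the first counts as about the same as in the gas phase. Between the two solvents in the conductor-like model the barrier differs by 0.2 kcal/mol, which counts as about the same. S8 and O5 stay bonded to each other from the reactant to the product as drawn. Charges are IAO charges. The labelled atoms are C4, S8 and O5 of the sulfur partner and the two alkyne carbons C1 and C6: at these atoms the new bonds C4-C1 and O5-C6 form, C4-S8 drops to a single bond and C1-C6 drops to a double bond. Signs aside, the labelled atoms bear 0.42 e less charge at the transition state than at the reactant end of the path. Take 100 steps computed alike whose labelled atoms bear over 0.10 e less charge, signs aside, at the transition state: acetonitrile in the conductor-like model lowers the barrier in 31 of them, leaves it about the same in 35 and raises it in 34; this step is among the 31 with the lower barrier; in SMD acetonitrile lowers this step's barrier.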